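Let us begin at the reactant end of the path, before any bond has started to change, and write the whole step down: `O=[C:4]=[CH:6]Cl.COC(C[CH:7]=[O:3])OC>>COC(C[C@@H:7]1[C@@H:6](Cl)[C:4](=O)[O:3]1)OC`. As drawn, from left to right, this step is a [2+2] cycloaddition of a ketene with a carbonyl compound to a beta-lactone.

What do you have on the left? Two separate molecules, and you should read each one atom by atom. Take the ketene. C4 is its middle carbon, with a double bond to an oxygen that carries no label and a second double bond to C6. And what sits on C6? One hydrogen and one chlorine, so the chlorine stands directly on a reacting atom.

Now take the carbonyl compound, which is an aldehyde. C7 has a double bond to O3, and it also carries one hydrogen and a methylene group. That methylene group is joined to a carbon with one hydrogen and two methoxy groups. The carbon with the methoxy groups therefore stands two bonds away from C7. O3 carries nothing apart from its bond to C7.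

Which atoms meet? C6 meets C7, and C4 meets O3. Two bonds form: C6-C7 is a new carbon-carbon bond, and C4-O3 is a new carbon-oxygen bond.

Does anything break? As drawn, nothing is cut outright, and two double bonds are affected instead. C6-C4 drops to a single bond. C7-O3 drops to a single bond. The double bond from C4 to its unlabelled oxygen stands on both sides of the arrow.

Now follow the labels to the right-hand side. C7 is joined to C6 and to O3, and C4 is joined to C6 and to O3. The product as drawn has a four-membered ring, made of three carbons and one oxygen. What has become of the groups? C6 keeps its chlorine and its hydrogen. C7 keeps its hydrogen and its methylene group, with the two methoxy groups at the end of that chain. C4 keeps its oxygen as a carbonyl group. The drawing also fixes the configuration at C6 and at C7.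

Those are the two ends of the path, so let us walk along it.

How far a bond has come means the share that it has made of its change in Wiberg bond order between the path's two ends; energies are electronic, at B3LYP-D3(BJ)/def2-SVP, in the gas phase, counted from the complex of the two partners. 18.1 kcal/mol up to the saddle point, -31.8 kcal/mol from end to end of the path. At the saddle point C6-C7 measures 2.41 Å (bond order 0.27) and C4-O3 measures 1.70 Å (bond order 0.51). At the saddle point the two forming bonds have come 38% of their way on the mean; its class, 342 steps computed alike, has a median of 34%, with eight of ten from 29% to 41%: this step lies inside that span. Cut in two at their median reaction energy, -30.7 kcal/mol, these steps part so: the more downhill half has its saddle points at a median of 32%, the other half at 36%: 4 points apart, the more downhill half the less far along, but step by step the tie is weak (a correlation of +0.33 between reaction energy and progress; under +0.50): in this class the two halves do not part clearly; this step is of the more downhill half. Taken class by class, 87 classes computed alike: the classes' saddle points lie at a median of 27% in the third with the most downhill median reaction energies (-107.9 kcal/mol to -31.5 kcal/mol), 39% in the middle third, 51% in the third at the uphill end (-9.5 kcal/mol to +39.7 kcal/mol); this step's class, at -30.7 kcal/mol, belongs to the middle third; for related steps textbooks know this direction, the more downhill the earlier the saddle point, as the Hammond postulate. A next step of this step's class has 7 points to allow for around the class's median: eight of ten or more of its steps keep within that.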